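What does the one new bond in this step cost? We write the step on the board: `c1(C)c(CC2=C(C[C@H]([C@](O)(C2=O)C)O)C)c(OC[CH:7]=[CH2:6])[c:8]cc1>>O=C1C(=C(C[C@@H](O)[C@]1(C)O)C)Cc1c2[c:8]([CH2:6][CH:7]CO2)ccc1C`. The drawing shows a closure of a six-membered ring by an aryl radical onto an allyl group.

We read the labels. C8 is the aryl carbon with the open valence, C6 is the terminal methylene of the allyl group, and C7 is its inner carbon. As drawn, one bond forms, C6-C8, and none breaks. C6-C7 becomes single, and in the product C7 carries the open valence.

What sits next to the reacting atoms? C8 neighbours the ring carbon that bears the ether oxygen, and that oxygen links through a methylene group to C7. The next ring carbon along carries a methylene bridge to the six-membered ring with its ketone.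

How far apart do C6 and C8 stand at the transition state, and what has become of the double bond there? The optimised structure has C6-C8 at 2.32 Å in the transition structure, alongside C6-C7 at 1.34 Å at the saddle. For comparison, we write down C6-C7 at 1.32 Å at the path's start. On the other side of the board we put C6-C7 at 1.48 Å at the end of the path and C6-C8 at 1.51 Å at the end of the path.

Now the cost, and for that, counting starts at the minimum at the start of the path, with gas-phase free energy (1 atm, 298 K, Grimme's treatment of low modes). OrbMol v2 (a neural network potential) gave the energies and structures. The reactant faces a barrier of 8.5 kcal/mol. And how do the two sides compare? The step comes with a -37.9 kcal/mol reaction energy from one end of the path to the other. The path began from one initial conformer. The potential aims to copy ωB97M-V with def2-TZVPD.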